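On the furan, `O=C[c:4]1[cH:9][cH:8]o[cH:1]1`, a formyl group stands on C4, and C4 is bonded directly to C1, one of the two ring carbons that take a new bond. The other, C8, carries a hydrogen and no group, and C9, also bearing a hydrogen, lies between C8 and C4. C1 and C8 are both bonded to the ring oxygen. The second molecule, cyclopropanecarbaldehyde, `[O:5]=[CH:7]C1CC1`, reacts through its carbonyl group: C7 is the carbonyl carbon and O5 its oxygen. C7 carries a hydrogen and a cyclopropyl group, so that three-membered ring stands directly on a reacting atom, while the formyl group of the furan stands one bond away from C1.

Two bonds form in this step: C1-C7 joins a furan carbon to the carbonyl carbon, and C8-O5 joins the other furan carbon to the carbonyl oxygen. C7-O5 drops to a single bond. In the furan ring, C1-C4 and C9-C8 each drop to a single bond, and C4-C9 rises to a double bond. At the transition state the reacting atoms form a ring of six atoms, and the approach is exo.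

The product, `O=C[C:4]1=[CH:9][C@@H:8]2O[C@H:1]1[C@@H:7](C1CC1)[O:5]2`, is a bridged bicycle with C1 and C8 as its bridgeheads. The old furan oxygen links them directly, and the two other links are the C4-C9 double bond and the C7-O5 unit. The formyl group is still an aldehyde and stands on C4, now a carbon of that double bond, next to the bridgehead C1. The cyclopropyl group stays on C7, which keeps its hydrogen and is now bonded to C1 and O5. C8 ends up bonded to two oxygens, the old ring oxygen and O5.

This reaction's class has a card, which rests on 32 reactions of our own computing; each is, as drawn, a hetero-Diels-Alder reaction of a diene with a heterodienophile, and has a path that joins its two ends; all of them are computed here along the path that takes the exo approach, and pair a furan with an aliphatic aldehyde. At ωB97M-V/def2-TZVP//B3LYP-D3(BJ)/def2-SVP in the gas phase, all energies are electronic; a barrier counts from the separated molecules. Eight of ten barriers of the card lie between 15.7 kcal/mol and 29.3 kcal/mol; the median is 26.4 kcal/mol. As an estimate for a member left out, the median of the others has a mean absolute error of 4.7 kcal/mol; for 38% of the members it lies within two kcal/mol. This reaction's own estimate, made without it, is 26.3 kcal/mol. Its calculated barrier is 29.1 kcal/mol. This barrier lies inside the span in which eight of ten of the card's barriers lie. At 2.8 kcal/mol too low, the estimate's miss is smaller than the card's mean error of 4.7 kcal/mol. At the saddle point, for C1-C7 eight of ten of the card's reactions have 1.82 Å to 1.96 Å, the card estimates 1.87 Å, and the calculation gives 1.85 Å; for C8-O5 eight of ten of the card's reactions have 1.90 Å to 2.10 Å, the card estimates 2.01 Å, and the calculation gives 2.01 Å. The saddle point is central, judged by how far the bond changes have come.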